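Exam question: for the reaction `c1cc[c:9]([N+:2]#[C-:7])c(C2CCCC2)c1>>c1cc[c:9]([C:7]#[N:2])c(C2CCCC2)c1`, follow the path from reactant to product and state where the transition state lies, how high it stands and how the two changing bonds behave.

The reactant `[C-:7]#[N+:2][c:9]1ccccc1C1CCCC1` is a benzene ring with two substituents on neighbouring ring carbons. Ring carbon C9 carries the isocyano group through N2: N2 bears a formal positive charge, the terminal C7 a formal negative charge, and a triple bond joins the two. The ring carbon next to C9 carries the cyclopentyl group. That group is a saturated ring of five carbons, attached through one of them. In the product `[N:2]#[C:7][c:9]1ccccc1C1CCCC1` the same ring carbon C9 carries C7, and N2 stands at the outer end of the cyano group, again triply bonded to C7, now with no formal charges. Reactant and product are isomers: nothing enters and nothing leaves, and the cyclopentyl group and the remaining ring atoms are the same on both sides of the arrow. Comparing the two drawings, one bond forms and one breaks: C9-C7 forms and C9-N2 breaks. The triple bond between N2 and C7 is drawn on both sides, so the two-atom unit stays joined and changes the atom by which it is attached to C9.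

As drawn, from left to right, this step is a rearrangement of an isocyanide to a nitrile.

Three matters are open. How many stages does the path have? Where along it does the transition state lie, and how high is it? Do the two bonds change together or one after the other?

The level is B3LYP-D3(BJ)/def2-SVP in the gas phase and the energies are given in electronic energy, unless something else is named; a barrier is counted from the minimum at the reactant end of the path. The bond orders are of Wiberg's kind, in the IAO basis.

The path can be followed through two distances, those from C9 to its two partners, with the bond order beside each. On the climb, at 23% of the stretch of the path in which the bonds change the electronic energy at B3LYP-D3(BJ)/def2-SVP in the gas phase is 31.3 kcal/mol above the minimum at the reactant end of the path, with C9-C7 at 2.06 Å (bond order 0.18), C9-N2 at 1.49 Å (0.86).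

The shape of the path is the next matter. The path has a single stage. Where is its highest point? The transition state comes at 63% of the stretch of the path in which the bonds change. In the calculation the path up to this transition state has a 41.4 kcal/mol barrier in electronic energy above the minimum at the reactant end of the path at B3LYP-D3(BJ)/def2-SVP in the gas phase, set beside a 36.4 kcal/mol barrier in electronic energy above the minimum at the reactant end of the path at ωB97M-V/def2-TZVP//B3LYP-D3(BJ)/def2-SVP in the gas phase.

What do the three atoms look like at that saddle point? At 63% of the stretch of the path in which the bonds change the electronic energy at B3LYP-D3(BJ)/def2-SVP in the gas phase is 41.4 kcal/mol above the minimum at the reactant end of the path, with C9-C7 at 1.64 Å (bond order 0.69), C9-N2 at 1.79 Å (0.45). Judged by how far the bond changes have come, the transition state is late.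

Do the two bonds then keep pace over the stretch, or does one run ahead? As for the two bonds, C9-C7 reaches half of its change at 53% of the stretch of the path in which the bonds change, and C9-N2 reaches half of its change at 57% of that stretch.

The far side of the transition state comes next, with the same two distances to look at. On that side, at 99% of the stretch of the path in which the bonds change the electronic energy at B3LYP-D3(BJ)/def2-SVP in the gas phase is 19.2 kcal/mol above the minimum at the reactant end of the path, with C9-C7 at 1.48 Å (bond order 1.00), C9-N2 at 2.24 Å (0.05).

The point at 99% of that stretch is not the path's end: its energy stands 38.7 kcal/mol above the minimum at the product end of the path. The calculation gives a reaction energy of -19.5 kcal/mol in electronic energy between the minima at the two ends of the path at B3LYP-D3(BJ)/def2-SVP in the gas phase.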